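As drawn, the step joins two small molecules: `CC[C:4]#[N+:5][N-:1]C.OC[C:3]#[CH:9]>>CC[c:4]1[n:5][n:1](C)[cH:9][c:3]1CO`. In the nitrile imine `CC[C:4]#[N+:5][N-:1]C`, an ethyl group sits on C4, the central atom N5 carries a formal positive charge, and the terminal atom N1 carries a formal negative charge and a methyl group. In `[CH:9]#[C:3]CO`, C3 bears the hydroxymethyl group and C9 bears a hydrogen, and these two carbons are joined by a triple bond. Two bonds form, C4-C3 and N1-C9. The product `CCc1nn(C)cc1CO` has a five-membered ring, with the ethyl group and the hydroxymethyl group on neighbouring ring carbons.

As drawn, from left to right, this step is a 1,3-dipolar cycloaddition of a nitrile imine to an alkyne.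

What should the structures alone lead one to anticipate? The forecaster reasoned that N1 would be the nucleophilic end of the nitrile imine and that C9 would be the accessible, electrophilic end of the alkyne. It judged the alkyne unactivated and expected a moderate orbital gap. The ethyl and hydroxymethyl groups would meet at the forming C4-C3 bond, and the forecaster expected some cost from that contact in the transition state. For the overall energy change, the forecaster reasoned that nitrile imines are high-energy dipoles and that two pi bonds would give way to two strong sigma bonds. It also expected the new ring to gain stabilisation.

Numbers can now be attached to these questions, and the level is ωB97M-V/def2-TZVP//B3LYP-D3(BJ)/def2-SVP in the gas phase, the energies are given in electronic energy and a barrier is counted from the separated molecules, unless something else is named. The calculation places the saddle point at a 5.9 kcal/mol barrier above the separated molecules, in electronic energy at ωB97M-V/def2-TZVP//B3LYP-D3(BJ)/def2-SVP in the gas phase. The blind forecast of 13.0 kcal/mol for the barrier in electronic energy above the separated molecules at ωB97M-V/def2-TZVP//B3LYP-D3(BJ)/def2-SVP in the gas phase turned out 7.1 kcal/mol too high.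

That figure is one of several that can be quoted for the same saddle point. On the geometries optimised at B3LYP-D3(BJ)/def2-SVP, the saddle point's and those of the minima on both sides, the barrier in electronic energy above the separated molecules in the gas phase comes to 2.8 kcal/mol at B3LYP-D3(BJ)/def2-SVP, 5.5 kcal/mol at M06-2X/6-311+G(d,p), 5.3 kcal/mol at ωB97X-D/def2-SVP and 5.9 kcal/mol at ωB97M-V/def2-TZVP. Two of these levels can also be set directly against the level that supplied the geometries. In electronic energy in the gas phase, the change from B3LYP-D3(BJ)/def2-SVP to M06-2X/6-311+G(d,p)//B3LYP-D3(BJ)/def2-SVP raises the barrier, counted from the separated molecules, by 2.7 kcal/mol. Next, in electronic energy in the gas phase, the change from B3LYP-D3(BJ)/def2-SVP to ωB97X-D/def2-SVP//B3LYP-D3(BJ)/def2-SVP raises the barrier, counted from the separated molecules, by 2.5 kcal/mol.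

The continuum solvents come last, and the first of them is treated with two models. At B3LYP-D3(BJ)/def2-SVP, in electronic energy, a conductor-like polarizable continuum model of acetonitrile in place of the gas phase raises the barrier, counted from the separated molecules, by 1.7 kcal/mol. For the second model of that solvent, at B3LYP-D3(BJ)/def2-SVP, in electronic energy, the SMD (solvation model based on density) continuum model of acetonitrile in place of the gas phase raises the barrier, counted from the separated molecules, by 1.4 kcal/mol. The other solvent receives the same pair of treatments. At B3LYP-D3(BJ)/def2-SVP, in electronic energy, a conductor-like polarizable continuum model of toluene in place of the gas phase moves the barrier, counted from the separated molecules, by 0.9 kcal/mol: the two values count as about the same. For its second model, at B3LYP-D3(BJ)/def2-SVP, in electronic energy, the SMD (solvation model based on density) continuum model of toluene in place of the gas phase moves the barrier, counted from the separated molecules, by 1.0 kcal/mol: the two values count as about the same.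

The remaining question is where the step leads. The path closes with a -108.1 kcal/mol reaction energy between the minima at the two ends of the path, in electronic energy at B3LYP-D3(BJ)/def2-SVP in the gas phase. The same two ends stand at a -110.1 kcal/mol reaction energy between the minima at the two ends of the path, in electronic energy at ωB97M-V/def2-TZVP//B3LYP-D3(BJ)/def2-SVP in the gas phase. The step comes to a -114.5 kcal/mol reaction energy between the separate, relaxed molecules of the two sides, in electronic energy at ωB97M-V/def2-TZVP//B3LYP-D3(BJ)/def2-SVP in the gas phase. The blind forecast of -79.0 kcal/mol for the reaction energy in electronic energy between the separate, relaxed molecules of the two sides at ωB97M-V/def2-TZVP//B3LYP-D3(BJ)/def2-SVP in the gas phase turned out 35.5 kcal/mol too high.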